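`C[C:5](C)=[CH:6][NH:8][CH:9]=O`

In the reactant, two methyl groups sit on C5 at one end of a carbon-carbon double bond; C6 at the other end bears one hydrogen and is joined to N8; N8 carries one hydrogen and the formyl carbon C9, which bears a hydrogen and a doubly bonded oxygen: `C[C:5](C)=[CH:6][NH:8][CH:9]=O>>[H]/[N:8]=[CH:6]\[C:5](C)(C)[CH:9]=O`. This step is classed by the bonds that change in it: a carbon-carbon bond forms, a carbon-nitrogen bond breaks, a carbon-nitrogen single bond becomes a double bond and a carbon-carbon double bond becomes a single bond; the other members are steps that start from one molecule, taken from two public data sets and computed anew, that share this pattern. In the steps of one class the same bonds change and the same ones share an atom; the members have at most 10 non-hydrogen atoms. The reactant is a formamide whose nitrogen bears an alkenyl group, and the product is an isomer of it with an aldehyde group and an imine group in one open chain. C5 and C9 are three bonds apart in the reactant, along the path through C6 and N8. C5-C9 forms and N8-C9 breaks, so the formyl group is bound to C5 in the product. N8-C6 rises to a double bond and C5-C6 drops to a single bond. New in the product are a carbon with four carbon neighbours at C5, namely two methyl groups, C6 and C9, and a carbon-nitrogen double bond whose nitrogen N8 bears one hydrogen as its sole substituent. At the saddle point, the reacting atoms C5, C6, N8 and C9 form a ring of four atoms. In this class one molecule passes through the saddle point; level, geometries and harmonic frequencies: B3LYP-D3(BJ)/def2-SVP; an ideal gas, 298.15 K, 1 atm; barriers count from the minimum at the reactant end of the path. To the electronic barrier are added the changes in zero-point energy and thermal enthalpy and the entropy term, which is minus the temperature times the change in entropy. For this step the calculation gives 75.5 kcal/mol in electronic energy and 73.9 kcal/mol in free energy: its correction is -1.6 kcal/mol. Four in five of 194 counted steps of the class show a correction from -3.4 kcal/mol to -0.6 kcal/mol, median -1.7 kcal/mol; this step's correction lies inside that range. With only the electronic barrier of a further step in hand: take off 1.7 kcal/mol, keep 1.7 kcal/mol as margin; at least four of five counted steps lay inside. What the median correction gives here, 73.8 kcal/mol, misses the computed 73.9 kcal/mol by 0.1 kcal/mol: inside the margin.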